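The bonds to be made and broken can be read from the labelled drawing: `C[C:7]1(C)[S:3][CH:9]=[CH:6][CH:2]=[C:1]1c1ccc(Cl)cc1>>C[C:7](C)=[C:1](c1ccc(Cl)cc1)/[CH:2]=[CH:6]\[CH:9]=[S:3]`. The step drawn here, read from left to right, is a six-electron ring opening of a 2H-thiopyran, in which the bond from sulfur to the saturated ring carbon breaks, to an open-chain thiocarbonyl compound with a cis middle double bond.

On the left stands `C[C:7]1(C)[S:3][CH:9]=[CH:6][CH:2]=[C:1]1c1ccc(Cl)cc1`, a six-membered ring of one sulfur and five carbons, with two carbon-carbon double bonds inside the ring. On the right stands `C[C:7](C)=[C:1](/[CH:2]=[CH:6]\[CH:9]=[S:3])c1ccc(Cl)cc1`, an open chain of five carbons capped by sulfur. S3-C7 is the one bond that breaks, and that single cut opens the ring. No bond forms between atoms that were apart on the left; every other change on the drawing is a change of bond type along the same chain of atoms. S3-C9, a single bond in the ring, rises to a double bond and becomes the thiocarbonyl group at the end of the chain. C7-C1 rises to a double bond at the other end. C2-C6 rises to a double bond in the middle. C6-C9 drops to a single bond, and C1-C2 drops to a single bond.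

Now the groups on those atoms. C7 carries two methyl groups, and C1 carries a para-chlorophenyl group, so neither end of C7-C1 in the product holds a hydrogen. C2, C6 and C9 carry one hydrogen each. On the right, the hydrogen on C9 is the one substituent at the thiocarbonyl carbon, and S3 is bonded to C9 alone.

A single level serves throughout, B3LYP-D3(BJ)/def2-SVP in the gas phase, for geometries and harmonic frequencies too; each reaction energy is the difference between the reactant and the product, each at its lowest located minimum: what the product side has, less what the reactant side has; throughout this class one molecule becomes another; 298.15 K, every species an ideal gas at 1 atm. In electronic energy the reaction energy is 15.7 kcal/mol, in free energy 12.8 kcal/mol: this step's correction comes to -2.9 kcal/mol. This correction is made of -0.3 kcal/mol in zero-point energy and thermal enthalpy and -2.6 kcal/mol in the entropy term. Class aside, over 14,077 computed steps in which one molecule becomes another, none larger than 26 non-hydrogen atoms, around a median of 0.0 kcal/mol, four in five of the corrections lie from -1.7 kcal/mol to +2.8 kcal/mol; a step of an unknown class can go by its electronic reaction energy alone, give or take 2.8 kcal/mol. Narrowed to this class (290 counted steps) the median correction is -2.8 kcal/mol and four in five fall between -3.5 kcal/mol and -2.0 kcal/mol; this step lies inside that range. The finer rule puts the reaction energy in free energy of a further step of the class at its electronic reaction energy less 2.8 kcal/mol, margin 0.8 kcal/mol (how far that range reaches from its median); neither margin says how accurate a reaction energy is at this level: each measures the spread of the correction. Here the rule by the count of molecules leaves 15.7 kcal/mol as it stands, and the calculation gives 12.8 kcal/mol: a gap of 2.9 kcal/mol, outside that rule's margin of 2.8 kcal/mol. With the class known, 15.7 kcal/mol less 2.8 kcal/mol comes to 12.9 kcal/mol, which leaves 0.1 kcal/mol to the computed 12.8 kcal/mol, inside the class's margin of 0.8 kcal/mol; the nearer estimate is the class's.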